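`N#CC[N:1]=[N+:3]=[N-:8].CC(=O)N[C:5](C)=[CH2:6]>>CC(=O)N[C@@:5]1(C)[N:1](CC#N)[N:3]=[N:8][CH2:6]1`

`N#CC[N:1]=[N+:3]=[N-:8].C[C:5](C)=[CH2:6]>>C[C:5]1(C)[N:1](CC#N)[N:3]=[N:8][CH2:6]1`

The two reactions drawn here belong to one class: read from left to right, each is a 1,3-dipolar cycloaddition of an azide to an alkene.

The single change between the two structures lies on C5 of the alkene: the acetamido member carries an acetamido group there, bound through its nitrogen, and the methyl member carries a methyl group in that position. C5 bears a further methyl group in each member, and C6 is a methylene end, which makes the alkene of the methyl member isobutene. The azide is the same in both: cyanomethyl azide, a chain of three nitrogen atoms, N1, N3 and N8, with the cyanomethyl group on N1. In each reaction two bonds form, N1-C5 and N8-C6, joining the ends of the azide chain to the two alkene carbons. C5-C6 drops to a single bond, and N1-N3 drops to a single bond; as drawn, no bond breaks. The changed group stands directly on C5, an atom that gains a bond. Each product is a triazoline, a five-membered ring of N1, N3, N8, C6 and C5 with N3-N8 drawn as a double bond. In the ring, N1 bears the cyanomethyl group and C6 is a methylene, while C5 holds acetamido and methyl in the product of the acetamido member and two methyl groups in the product of the methyl member.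

Which barrier is the lower is said only for gaps over 1.0 kcal/mol; all barriers here are electronic energies from one level, B3LYP-D3(BJ)/def2-SVP; either member's barrier starts from the separated molecules; no structure is optimised anew in the solvent model: the geometries are the gas-phase ones.

In the gas phase the barrier is 6.4 kcal/mol for the acetamido member and 12.2 kcal/mol for the methyl member; the acetamido member's is the lower by 5.8 kcal/mol.

The acetamido member's barrier stands at 8.6 kcal/mol and the methyl member's at 12.9 kcal/mol in a conductor-like polarizable continuum model of toluene, a gap of 4.3 kcal/mol with the acetamido member as the lower.

The barriers move by +2.2 kcal/mol for the acetamido member and by +0.7 kcal/mol for the methyl member between the gas phase and the conductor-like model of toluene; taken as the methyl member's barrier less the acetamido member's, the gap is +5.8 kcal/mol in the gas phase and +4.3 kcal/mol in the conductor-like model of toluene, a move of 1.5 kcal/mol.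

Taking the counted pairs of the class together, 490 pairs of 505 reactions, a barrier's move has a median size of 0.8 kcal/mol, a gap's move one of 0.3 kcal/mol, and eight of ten gaps move by no more than 0.6 kcal/mol; among the 278 pairs with a called gap in the gas phase the order is the same in the conductor-like model of toluene for 253, the other way round for none and too close to call for 25; the count takes in this pair too.

As for a further pair of this class, the gap in the gas phase stands for the gap in the conductor-like model of toluene, give or take 0.6 kcal/mol in eight cases of ten; a single barrier is another matter: its median move, 0.8 kcal/mol, is at least twice the gap's, 0.3 kcal/mol; none of these numbers says how accurate the continuum model is.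

This pair's own move of the gap, 1.5 kcal/mol, lies beyond the 0.6 kcal/mol that covers eight cases of ten; and the order stands: the lower barrier is the acetamido member's in the gas phase and in the conductor-like model of toluene.

How often such an estimate holds was counted on some computed cases of the class; for further cases it may hold less often.

The gas-phase barriers are better taken from ωB97M-V/def2-TZVP, which on the same geometries gives 13.7 kcal/mol for the acetamido member and 18.9 kcal/mol for the methyl member.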